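Two identical molecules stand on the left of the reaction as drawn, each an oxygen, a central carbon and a terminal carbon joined by two double bonds, with a bromine atom and a hydrogen atom on the terminal carbon: `O=[C:2]=[CH:6]Br.O=[C:7]=[CH:5]Br>>O=[C:2]1[C@@H:6](Br)[C:7](=O)[C@@H:5]1Br`.

The step drawn here, read from left to right, is a [2+2] cycloaddition of two ketenes to a cyclobutane-1,3-dione.

In `O=[C:2]=[CH:6]Br`, C2 is the central carbon, double-bonded to oxygen and to C6, and C6 bears the bromine and the hydrogen. In `O=[C:7]=[CH:5]Br`, C7 is the central carbon, double-bonded to oxygen and to C5, and C5 bears the bromine and the hydrogen. The two molecules are one compound, and the labels alone tell them apart. Beyond their oxygen and their one carbon neighbour, C2 and C7 carry nothing. Two bonds form, and each joins the central carbon of one molecule to the bromine-bearing carbon of the other: the new bond C6-C7 links the bromine-bearing carbon of the left-hand molecule to the central carbon of its partner, and the new bond C2-C5 links the remaining pair. C6-C2 drops to a single bond, and C5-C7 drops to a single bond. The carbon-oxygen double bonds at C2 and C7 stay as drawn, and each bromine atom and each hydrogen atom stays on its carbon. The product `O=[C:7]1[C@H:6](Br)[C:2](=O)[C@H:5]1Br` holds a new ring of four carbon atoms in the sequence C2, C6, C7, C5, with the carbonyl carbons C2 and C7 across the ring from one another. C6 and C5 each now bear bromine, hydrogen and two ring carbons, and the scheme draws both as defined stereocentres.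

Both barriers are electronic energies in the gas phase, counted from the separated molecules, on geometries from B3LYP-D3(BJ)/def2-SVP. Between M06-2X/def2-TZVP and ωB97M-V/def2-TZVP this step's barrier moves by 0.0 kcal/mol: from 17.0 kcal/mol to 17.0 kcal/mol. Of its class 99 steps are computed alike: for them that move has a median of -0.4 kcal/mol, and eight of ten lie between -1.3 kcal/mol and +0.2 kcal/mol: this step lies inside that span. The class's median move, -0.4 kcal/mol, is small: what counts on a next step of this class computed alike is the allowance: the barrier at M06-2X/def2-TZVP with the median added came within 0.9 kcal/mol of the barrier at ωB97M-V/def2-TZVP in eight of ten or more of these steps. For this step the sum is 16.6 kcal/mol and the barrier at ωB97M-V/def2-TZVP 17.0 kcal/mol: 0.4 kcal/mol apart, within the allowance; with nothing added the two barriers lie 0.0 kcal/mol apart; this step is itself among the 99 steps counted.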